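`COC(=O)[N-:5]/[N+:4](C)=[N:6]/C.COC(=O)[CH:2]=[CH2:8]>>COC(=O)[N:5]1[N:4](C)[N:6](C)[CH2:8][C@@H:2]1C(=O)OC`

`COC(=O)[N-:5]/[N+:4](C)=[N:6]/C.C[CH:2]=[CH2:8]>>COC(=O)[N:5]1[N:4](C)[N:6](C)[CH2:8][C@@H:2]1C`

The pair shown is made of two reactions of a single class: each time, from left to right as drawn, a 1,3-dipolar cycloaddition of an azimine to an alkene.

The single change between the two drawings is the group on C2: a methoxycarbonyl group in the methoxycarbonyl member, a methyl group in the methyl member. The left-hand side of each reaction holds two separate molecules. One of them is the azimine, identical in both members, an open chain of three nitrogen atoms with N4 in the middle. N5 bears a formal negative charge and a methoxycarbonyl group of its own, N4 a formal positive charge and a methyl group, and N6 a methyl group and a double bond to N4. The other molecule is the alkene, whose double bond C8-C2 joins a methylene end, C8, to C2. The right-hand side of each reaction is one neutral molecule with a five-membered ring. Its ring runs N5, N4, N6, C8, C2 and back to N5. Two bonds form, N6-C8 and N5-C2. N6-N4 drops to a single bond, C8-C2 drops to a single bond, and the formal charges on N5 and N4 are gone. On the left-hand side the changed group stands directly on C2, an atom of the alkene double bond. On the right-hand side it stands on the same atom, now a ring carbon, which carries the new bond N5-C2 and the single bond to C8.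

Neither kind of energy has structures of its own: structures and harmonic frequencies are those of B3LYP-D3(BJ)/def2-SVP; lower means further towards the negative; at 1.0 kcal/mol or less apart, two reaction energies are too close to call; neither the level nor the medium changes: each number is a reaction energy at B3LYP-D3(BJ)/def2-SVP in the gas phase; a reaction energy is, for both members, the difference between the separate, relaxed molecules of the two sides, left-hand side subtracted from right-hand side; free energy is meant at 298.15 K, with each molecule as an ideal gas at 1 atm; two molecules end as one in both reactions: translation and rotation are given up for vibration, a loss of entropy that the free energy counts and the electronic energy does not. Taken in electronic energy, the reaction energy is -46.7 kcal/mol in the methoxycarbonyl member's case and -40.7 kcal/mol in the methyl member's; the methoxycarbonyl member's reaction energy is the lower of the two, by 6.0 kcal/mol. The reaction energies in free energy are -29.4 kcal/mol (the methoxycarbonyl member) and -22.3 kcal/mol (the methyl member); the methoxycarbonyl member's reaction energy is the lower of the two, by 7.1 kcal/mol. On paper, the methyl member's reaction forwards and the methoxycarbonyl member's backwards add up to an exchange, whose energy is the methyl member's reaction energy less the methoxycarbonyl member's. On going from electronic energy to free energy the reaction energy of the methoxycarbonyl member shifts by +17.3 kcal/mol, the one of the methyl member by +18.4 kcal/mol; that takes the difference from +6.0 kcal/mol to +7.1 kcal/mol: a change of 1.1 kcal/mol. The count for this class covers 300 pairs built from 222 reactions: a pair's difference changes by a median of 0.6 kcal/mol, against 19.1 kcal/mol for a reaction energy alone, both as sizes; in eight pairs out of ten the change is 1.0 kcal/mol or less; a lower member is named in electronic energy in 235 pairs; in free energy that member stays lower in 219, gives way in none, and the call is too close in 16; this pair was itself counted for the class. If a pair is a new one of this class, carry the difference in electronic energy over unchanged; eight times out of ten the difference in free energy lies within 1.0 kcal/mol of that; of the 235 ranked pairs the ranking survives in 219; one reaction energy alone shifts by 19.1 kcal/mol in the median, at least double the 0.6 kcal/mol of a difference; the 1.0 kcal/mol reflects how the differences scatter, not how accurate the harmonic treatment is. This pair's own difference changes by 1.1 kcal/mol between the two settings, outside the rule's 1.0 kcal/mol; in electronic energy as in free energy, the lower reaction energy belongs to the methoxycarbonyl member.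

How often such an estimate holds was counted on some computed cases of the class; for further cases it may hold less often.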